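A: The tetrazole ring, the alkene and the benzene ring with its trifluoromethyl group look the same on both sides of this step: `FC(F)(c1cc(ccc1)/[C:8](=[CH:4]/[C:3](=[O:7])[NH:5][c:6]1[nH:2]nnn1)C)F`

B: The moving part is C3-N5, joining the carbonyl carbon C3 to N5, which carries H5 and the tetrazole ring.

A: No bond forms or breaks: this is a turn around the bond from carbon to nitrogen in an N-aryl amide.

B: The calculation comes after a forecast. The source of both geometries and energies is a neural network potential, OrbMol v2.

A: Tell the forecast first.

B: The forecaster had the drawing, the kind of step and a note on the starting form, and no number. It reasoned that N5 shared its lone pair between the carbonyl at C3 and the electron-poor tetrazole ring, which pointed to a barrier near that of an anilide. At the start it saw the ring nitrogen bearing H2 aim its proton at O7, closing a planar hydrogen-bonded ring. Rotation had to break that contact, so it judged that the saddle paid for the lost amide resonance and most of the hydrogen bond. In the end form it placed H5 beside O7, with the hydrogen bond gone and some crowding. At the saddle it expected C3-N5 to lose its partial double-bond character and stretch.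

A: And the calculation?

B: Energies are gas-phase electronic energy, counted from the starting minimum, save where noted. The turn takes a climb of 19.6 kcal/mol in electronic energy to the saddle point. A single initial conformer underlies the barrier. The forecast of 17.0 kcal/mol for the barrier in electronic energy was 2.6 kcal/mol too low. The same crossing carries a free energy barrier of 19.2 kcal/mol at 298 K and one atmosphere (low modes after Grimme). The end minimum faces a barrier of 11.7 kcal/mol in electronic energy for the way back.

A: How do the two minima compare?

B: The second minimum sits 7.9 kcal/mol above the first in electronic energy. The guess for the end minus the start in electronic energy, 7.0 kcal/mol, lay 0.9 kcal/mol too low. In free energy at 298 K, the end minus the start is 8.1 kcal/mol.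

A: What happens along the axis?

B: C3-N5 is 1.38 Å at the start, 1.46 Å in the transition structure and 1.39 Å at the end. The forecast of 1.44 Å for the axis at the saddle point proved 0.02 Å too short. At the start the sum of the three bond angles at N5 is 360°, at the transition state about 340°, at the end 360°. C3-O7 goes from 1.22 Å through 1.20 Å at the transition state to 1.21 Å. At the transition state C3-C4 measures 1.46 Å; it is 1.47 Å at the start and 1.48 Å at the end.

A: Where do the neighbours of the axis go?

B: The side of O7 is held by C6 at the start and by H5 at the end. At the saddle point C6 and H5 straddle the carbonyl plane and lean toward O7. The dihedral angle O7-C3-N5-H5 passes from about 180° through 64° at the transition state to about 10°. At the start the torsion angle O7-C3-N5-C6 is about 0°, at the saddle point -64°, at the end about -165°. The contact H2···O7 is 2.1 Å at the start, 3.2 Å at the saddle and 4.1 Å at the end. The tilt about C4-C3, counted from flat, is about 10° at the start, about 0° in the transition structure and about 40° at the end.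

A: What stands behind the energies?

B: OrbMol v2 approximates ωB97M-V/def2-TZVPD.

A: Is there another way round the axis?

B: Just one of the two paths over the top was computed.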